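In `C/[N:2]=[N+:9](\C)[N-:8]c1ccccc1F.Cl[C:5]#[CH:1]>>C[N:2]1[N:9](C)[N:8](c2ccccc2F)[CH:1]=[C:5]1Cl`, methyl groups sit on N2 and N9, a phenyl ring bearing fluorine sits on N8, chlorine sits on C5 and hydrogen on C1. N9 lies between N2 and N8 and carries the formal positive charge, N8 carries the formal negative charge, and N2 is joined to N9 by a double bond. The step drawn here, read from left to right, is a 1,3-dipolar cycloaddition of an azimine to an alkyne. Two bonds form, N2-C5 and N8-C1, and a ring of five atoms closes. In the same step N2-N9 drops to a single bond and C5-C1 drops to a double bond.

The forecaster reasoned that the azimine was a fairly reactive dipole. It thought the alkyne would offer an open approach and that the chlorine would help the nucleophilic end of the dipole by lowering the alkyne's frontier orbitals. The forecaster concluded that both features should pull the barrier down. For the reaction energy, the forecaster weighed two new carbon-nitrogen single bonds against one pi bond of the alkyne and one nitrogen-nitrogen pi bond. It thought the lost conjugation of the dipole with the aryl ring and the two weak nitrogen-nitrogen single bonds would temper the gain, and it still expected the step to run downhill.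

Unless something else is named, an energy here is an electronic energy at ωB97M-V/def2-TZVP on geometries from B3LYP-D3(BJ)/def2-SVP in the gas phase, and a barrier is counted from the separated molecules. At the saddle point, the calculation gives a barrier of 21.3 kcal/mol in electronic energy above the separated molecules at ωB97M-V/def2-TZVP//B3LYP-D3(BJ)/def2-SVP in the gas phase. The blind forecast of 13.0 kcal/mol for the barrier in electronic energy above the separated molecules at ωB97M-V/def2-TZVP//B3LYP-D3(BJ)/def2-SVP in the gas phase came out 8.3 kcal/mol too low.

The first correction to that bare figure yields a barrier of 22.0 kcal/mol in electronic energy with zero-point energy above the separated molecules at ωB97M-V/def2-TZVP//B3LYP-D3(BJ)/def2-SVP in the gas phase, and going from electronic energy to electronic energy with zero-point energy at B3LYP-D3(BJ)/def2-SVP in the gas phase moves the barrier, counted from the separated molecules, by 0.7 kcal/mol, which counts as about the same. The next kind of energy gives a barrier of 21.4 kcal/mol in enthalpy above the separated molecules at ωB97M-V/def2-TZVP//B3LYP-D3(BJ)/def2-SVP in the gas phase, and going from electronic energy to enthalpy at B3LYP-D3(BJ)/def2-SVP in the gas phase moves the barrier, counted from the separated molecules, by 0.1 kcal/mol, which counts as about the same. Then comes a barrier of 33.5 kcal/mol in free energy (harmonic, 1 atm) above the separated molecules at ωB97M-V/def2-TZVP//B3LYP-D3(BJ)/def2-SVP in the gas phase. Going from electronic energy to free energy (harmonic, 1 atm) at B3LYP-D3(BJ)/def2-SVP in the gas phase raises the barrier, counted from the separated molecules, by 12.2 kcal/mol.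

The treatment of low modes after Grimme places the entropy of each vibration between that of a harmonic oscillator and that of a free rotor, closer to the rotor the softer the vibration, and it leaves zero-point energy and enthalpy harmonic. With that treatment the saddle point shows a barrier of 33.8 kcal/mol in free energy (low modes after Grimme, 1 atm) above the separated molecules at ωB97M-V/def2-TZVP//B3LYP-D3(BJ)/def2-SVP in the gas phase. Going from electronic energy to free energy (low modes after Grimme, 1 atm) at B3LYP-D3(BJ)/def2-SVP in the gas phase raises the barrier, counted from the separated molecules, by 12.6 kcal/mol.

The standard state comes next, with a barrier of 31.6 kcal/mol in free energy (harmonic, 1 M) above the separated molecules at ωB97M-V/def2-TZVP//B3LYP-D3(BJ)/def2-SVP in the gas phase. Going from electronic energy to free energy (harmonic, 1 M) at B3LYP-D3(BJ)/def2-SVP in the gas phase raises the barrier, counted from the separated molecules, by 10.3 kcal/mol. Both changes at once give a barrier of 31.9 kcal/mol in free energy (low modes after Grimme, 1 M) above the separated molecules at ωB97M-V/def2-TZVP//B3LYP-D3(BJ)/def2-SVP in the gas phase. Going from electronic energy to free energy (low modes after Grimme, 1 M) at B3LYP-D3(BJ)/def2-SVP in the gas phase raises the barrier, counted from the separated molecules, by 10.7 kcal/mol.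

Turning to other levels on the same geometries, the barrier in electronic energy above the separated molecules in the gas phase, always with the saddle point and the minima on both sides as optimised at B3LYP-D3(BJ)/def2-SVP, comes to 15.4 kcal/mol at B3LYP-D3(BJ)/def2-SVP, 19.1 kcal/mol at M06-2X/6-311+G(d,p), 17.4 kcal/mol at M06-2X/6-31G(d) and 21.3 kcal/mol at ωB97M-V/def2-TZVP. Set against the geometry's own level, in electronic energy in the gas phase, the change from B3LYP-D3(BJ)/def2-SVP to M06-2X/6-31G(d)//B3LYP-D3(BJ)/def2-SVP raises the barrier, counted from the separated molecules, by 2.1 kcal/mol. In electronic energy in the gas phase, the change from B3LYP-D3(BJ)/def2-SVP to M06-2X/6-311+G(d,p)//B3LYP-D3(BJ)/def2-SVP raises the barrier, counted from the separated molecules, by 3.7 kcal/mol.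

The step has a reaction energy of -58.2 kcal/mol in electronic energy between the minima at the two ends of the path at ωB97M-V/def2-TZVP//B3LYP-D3(BJ)/def2-SVP in the gas phase. The same minima show a reaction energy of -56.4 kcal/mol in electronic energy between the minima at the two ends of the path at B3LYP-D3(BJ)/def2-SVP in the gas phase. The relaxed molecules show a reaction energy of -62.4 kcal/mol in electronic energy between the separate, relaxed molecules of the two sides at ωB97M-V/def2-TZVP//B3LYP-D3(BJ)/def2-SVP in the gas phase. The blind forecast of -46.0 kcal/mol for the reaction energy in electronic energy between the separate, relaxed molecules of the two sides at ωB97M-V/def2-TZVP//B3LYP-D3(BJ)/def2-SVP in the gas phase came out 16.4 kcal/mol too high.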